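How high is the barrier of this step, and which numbers can that one word stand for? In the reactant `c1cc([C:1]([CH2:9][C:6](=[O:7])[O-:4])=[O:2])co1`, the methylene carbon C9 stands between two groups: the carboxylate carbon C6, which carries O7 and the charged O4, and the ketone carbon C1, which carries O2. C1 also bears a furan ring, attached through one of its carbons. The step as drawn is `c1cc([C:1]([CH2:9][C:6](=[O:7])[O-:4])=[O:2])co1>>[O:7]=[C:6]=[O:4].c1cc([C:1](=[CH2:9])[O-:2])co1`. One bond breaks, C6-C9. On the way to the products, O4-C6 rises to a double bond, C9-C1 rises to a double bond and C1-O2 drops to a single bond. The formal charge stands on O4 on the left and on O2 on the right, and C6 departs with its two oxygens as carbon dioxide.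

The step drawn here, read from left to right, is a loss of carbon dioxide from a beta-keto carboxylate.

How high is the saddle point between these two ends? How far does its number move with the kind of energy, with the level of theory and with the medium?

Unless something else is named, barriers are counted from the reactant at its lowest located minimum and given in electronic energy, in a conductor-like polarizable continuum model of water, at ωB97M-V/def2-TZVP//B3LYP-D3(BJ)/ma-def2-SVP (with p functions on hydrogen); the geometries were optimised in that medium too. For the breaking of C6-C9, the calculation finds a barrier that comes to 23.9 kcal/mol above the reactant at its lowest located minimum, in electronic energy at ωB97M-V/def2-TZVP//B3LYP-D3(BJ)/ma-def2-SVP (with p functions on hydrogen) in a conductor-like polarizable continuum model of water.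

Now for the kinds of energy, one after the other. Zero-point energy enters with a barrier that comes to 21.4 kcal/mol above the reactant at its lowest located minimum, in electronic energy with zero-point energy at ωB97M-V/def2-TZVP//B3LYP-D3(BJ)/ma-def2-SVP (with p functions on hydrogen) in a conductor-like polarizable continuum model of water. Passing to enthalpy, the step has a barrier that comes to 21.8 kcal/mol above the reactant at its lowest located minimum, in enthalpy at ωB97M-V/def2-TZVP//B3LYP-D3(BJ)/ma-def2-SVP (with p functions on hydrogen) in a conductor-like polarizable continuum model of water. Free energy comes next, with a barrier that comes to 21.5 kcal/mol above the reactant at its lowest located minimum, in free energy (harmonic, 1 atm) at ωB97M-V/def2-TZVP//B3LYP-D3(BJ)/ma-def2-SVP (with p functions on hydrogen) in a conductor-like polarizable continuum model of water. The treatment of low modes after Grimme gives each vibration an entropy between that of a harmonic oscillator and that of a free rotor, closer to the rotor the softer the vibration, and it leaves zero-point energy and enthalpy harmonic. With that treatment the step shows a barrier that comes to 21.4 kcal/mol above the reactant at its lowest located minimum, in free energy (low modes after Grimme, 1 atm) at ωB97M-V/def2-TZVP//B3LYP-D3(BJ)/ma-def2-SVP (with p functions on hydrogen) in a conductor-like polarizable continuum model of water. The standard state is the final choice, and with harmonic vibrations the step has a barrier that comes to 21.5 kcal/mol above the reactant at its lowest located minimum, in free energy (harmonic, 1 M) at ωB97M-V/def2-TZVP//B3LYP-D3(BJ)/ma-def2-SVP (with p functions on hydrogen) in a conductor-like polarizable continuum model of water. With the low modes treated after Grimme it has a barrier that comes to 21.4 kcal/mol above the reactant at its lowest located minimum, in free energy (low modes after Grimme, 1 M) at ωB97M-V/def2-TZVP//B3LYP-D3(BJ)/ma-def2-SVP (with p functions on hydrogen) in a conductor-like polarizable continuum model of water.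

Turning to the level of theory, level after level on the same structures (the saddle point and the minima on both sides, from B3LYP-D3(BJ)/ma-def2-SVP (with p functions on hydrogen)), the barrier in electronic energy above the reactant at its lowest located minimum in a conductor-like polarizable continuum model of water reads 24.6 kcal/mol at B3LYP-D3(BJ)/ma-def2-SVP (with p functions on hydrogen), 23.5 kcal/mol at M06-2X/def2-TZVP, 23.3 kcal/mol at PBE0-D3(BJ)/def2-TZVP and 23.9 kcal/mol at ωB97M-V/def2-TZVP.

The medium comes last. Going from the gas phase to a conductor-like polarizable continuum model of dichloromethane at B3LYP-D3(BJ)/ma-def2-SVP (with p functions on hydrogen), both on the geometries optimised in a conductor-like polarizable continuum model of water, in electronic energy, raises the barrier, counted from the reactant at its lowest located minimum, by 8.3 kcal/mol. Likewise, going from the gas phase to a conductor-like polarizable continuum model of acetonitrile at B3LYP-D3(BJ)/ma-def2-SVP (with p functions on hydrogen), both on the geometries optimised in a conductor-like polarizable continuum model of water, in electronic energy, raises the barrier, counted from the reactant at its lowest located minimum, by 9.2 kcal/mol. And going from the gas phase to a conductor-like polarizable continuum model of water at B3LYP-D3(BJ)/ma-def2-SVP (with p functions on hydrogen), both on the geometries optimised in a conductor-like polarizable continuum model of water, in electronic energy, raises the barrier, counted from the reactant at its lowest located minimum, by 9.3 kcal/mol.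

Where does the step lead? The step has a reaction energy of 22.7 kcal/mol between the minima at the two ends of the path, in electronic energy at B3LYP-D3(BJ)/ma-def2-SVP (with p functions on hydrogen) in a conductor-like polarizable continuum model of water. The path shows a reaction energy of 20.3 kcal/mol between the minima at the two ends of the path, in electronic energy at ωB97M-V/def2-TZVP//B3LYP-D3(BJ)/ma-def2-SVP (with p functions on hydrogen) in a conductor-like polarizable continuum model of water.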